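`C[C:6](=[S:4])[O:8][c:1]1cccc(-c2cccc(Cl)c2)c1`

C1-S4 and C1-O8 are the two bonds at stake in `C[C:6](=[S:4])[O:8][c:1]1cccc(-c2cccc(Cl)c2)c1>>C[C:6]([S:4][c:1]1cccc(-c2cccc(Cl)c2)c1)=[O:8]`. The step drawn here, read from left to right, is a 1,3 shift of an aryl group from oxygen to sulfur in O-aryl thiono compounds. The molecule on the left is a thiono ester of acetic acid, and the one on the right is the isomeric thiol ester; both are neutral as drawn, with no formal charge on any atom. In the thiono ester the central carbon C6 carries a methyl group, a double bond to S4 and a single bond to O8; O8 is also bonded to C1, and S4 has C6 as its one neighbour. C1 is a carbon of a benzene ring, bears no hydrogen, and has a ring carbon with hydrogen on each side. Meta to C1 this ring carries another benzene ring, joined by a single bond, and that outer ring has a chlorine atom meta to the junction. On the product side C1-S4 is the new bond, linking the ring carbon to sulfur, and C1-O8 is lost. O8-C6 rises to a double bond, and C6-S4 drops to a single bond. O8 now has C6 as its one neighbour, while S4 has two, C6 and C1. One set of geometries, optimised at B3LYP-D3(BJ)/def2-SVP, serves both levels; electronic energies in the gas phase are used throughout; by reaction energy is meant the difference between the reactant and the product, each at its lowest located minimum. This step's reaction energy reads -11.3 kcal/mol at B3LYP-D3(BJ)/def2-SVP and -12.3 kcal/mol at ωB97M-V/def2-TZVP; the shift is -1.0 kcal/mol. For this class (253 counted steps), the shift has a median of -1.4 kcal/mol, eight of ten from -1.9 kcal/mol to -1.0 kcal/mol; this step, one of those counted, lies at the upper end of that span. Given a further step of the class, take 1.4 kcal/mol off its reaction energy at B3LYP-D3(BJ)/def2-SVP to estimate the one at ωB97M-V/def2-TZVP; 0.5 kcal/mol is the margin (how far that span reaches from its median); that margin is on the change of level alone. Worked on this step, -11.3 kcal/mol less 1.4 kcal/mol makes -12.7 kcal/mol; the value computed at ωB97M-V/def2-TZVP is -12.3 kcal/mol, a gap of 0.4 kcal/mol, inside the margin; without the median shift the two values lie 1.0 kcal/mol apart.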